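`[CH:6]#[N+:8][CH2-:2].C[CH:3]=[O:7]>>C[C@H:3]1[CH:6]=[N:8][CH2:2][O:7]1`

`C[C:6]#[N+:8][CH2-:2].C[CH:3]=[O:7]>>C[C:6]1=[N:8][CH2:2][O:7][C@H:3]1C`

The two reactions shown share their class: either one, taken from left to right as drawn, is a 1,3-dipolar cycloaddition of a nitrile ylide to a carbonyl group.

The hydrogen member and the methyl member share their carbonyl partner on the left-hand side: acetaldehyde, with C3 doubly bonded to O7 and carrying a methyl group. Beside it stands the chain C6, N8, C2 in each: a carbon-nitrogen triple bond, a positive charge on N8 and a negative methylene end at C2. The right-hand side of each is a single five-membered ring. Its atoms run C3, C6, N8, C2, O7. Two bonds are new: C6-C3 and C2-O7. C3-O7 drops to a single bond. The carbon-nitrogen triple bond is a double bond on the right-hand side, and the formal charges are gone. The one changed group stands on C6: a hydrogen in the hydrogen member, a methyl group in the methyl member. On the left-hand side it sits on the triply bonded carbon, on the right-hand side on the ring carbon bonded to C3. On both sides, then, it sits on an atom whose bonds change.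

Only the medium changes; the reaction energies stay electronic and at B3LYP-D3(BJ)/def2-SVP; for both members the reaction energy is taken between the separate, relaxed molecules of the two sides, right-hand side less left-hand side; two reaction energies within 1.0 kcal/mol of each other are too close to call; otherwise the more negative one is named as the lower; the structures of reactants and products were optimised once, in the gas phase, and both media use them.

In the gas phase, -54.5 kcal/mol is computed as the reaction energy of the hydrogen member, -56.6 kcal/mol as that of the methyl member; the difference comes to 2.1 kcal/mol, and the lower value belongs to the methyl member.

The hydrogen member has a reaction energy of -52.1 kcal/mol in a conductor-like polarizable continuum model of acetonitrile, the methyl member one of -54.7 kcal/mol: the methyl member is lower in reaction energy by 2.6 kcal/mol.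

Subtracting the hydrogen member's reaction energy from the methyl member's gives the energy of a formal exchange: the methyl member's reaction forwards, the hydrogen member's backwards.

Between the gas phase and the conductor-like model of acetonitrile the shifts in reaction energy are +2.4 kcal/mol for the hydrogen member, +1.9 kcal/mol for the methyl member; the difference was -2.1 kcal/mol and becomes -2.6 kcal/mol: a change of 0.5 kcal/mol.

The count for this class covers 38 pairs built from 39 reactions: a pair's difference changes by a median of 0.3 kcal/mol, against 2.2 kcal/mol for a reaction energy alone, both as sizes; in eight pairs out of ten the change is 0.6 kcal/mol or less; for the 26 pairs that can be ranked in the gas phase, the ranking in the conductor-like model of acetonitrile is the same in 24, reversed in none and too close to call in 2; this pair was itself counted for the class.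

For a pair of the class that was not counted, the difference in the gas phase serves as the estimate in the conductor-like model of acetonitrile, to within 0.6 kcal/mol eight times out of ten; the ranking is kept in 24 of 26 ranked pairs; one reaction energy alone shifts by 2.2 kcal/mol in the median, at least double the 0.3 kcal/mol of a difference; whether the continuum model is right in itself, these counts do not say.

This pair: a change of 0.5 kcal/mol in the difference, within the 0.6 kcal/mol that covers eight pairs in ten; in the gas phase as in the conductor-like model of acetonitrile, the lower reaction energy belongs to the methyl member.

How often such an estimate holds was counted on some computed cases of the class; for further cases it may hold less often.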